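I begin with the forecaster's first look at the drawn step: `CN(C)C(=O)[CH:4]=[N+:5]=[N-:2].COC(OC)[C:7]#[CH:9]>>COC(OC)[C:7]1=[CH:9][N:2]=[N:5][C@@H:4]1C(=O)N(C)C`. The forecaster thought at once of a single move. The diazo unit would add across the triple bond, and a ring of five atoms would close.

As drawn, from left to right, this step is a 1,3-dipolar cycloaddition of a diazo compound to an alkyne.

I fix the players next. Partner A is `CN(C)C(=O)[CH:4]=[N+:5]=[N-:2]`, which bears N2, C4 and N5, and partner B is `[CH:9]#[C:7]C(OC)OC`, which bears C7 and C9. I read the groups off the drawing. C4 carries a hydrogen and the dimethylamide group. C7 carries the dimethoxymethyl group. C9 is the terminal carbon and carries a hydrogen. Two bonds must form, C4-C7 and N2-C9. C4-N5 drops to a single bond. The drawn ring holds C4, N5, N2, C9 and C7. In the drawn product, C7 and C9 are joined by a double bond, and so are N2 and N5.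

Now I follow the forecaster's reasoning, one step at a time. The forecaster reasoned that the alkyne lacked a strong acceptor. It expected the dimethoxymethyl group to perturb the triple bond only weakly. The barrier should then resemble those of diazo compounds with plain terminal alkynes. It should also stand above what an acceptor-activated alkyne would give. The forecaster argued that the carbon end of the dipole was the softer and more polarizable end. The carbon-carbon bond should therefore form ahead of the nitrogen-carbon bond. C4-C7 should be noticeably shorter than N2-C9. The forecaster pictured long bonds and an alkyne only modestly bent. That geometry should resemble the separated molecules more than the ring. The forecaster concluded that the transition state would be early.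

I turn to the calculation and settle the height of the climb. Here the level is ωB97M-V/def2-TZVP//B3LYP-D3(BJ)/def2-SVP in the gas phase, energies are told in electronic energy and a barrier is measured from the separated molecules, save where something else is named. I start with a barrier that comes to 9.7 kcal/mol above the separated molecules, in electronic energy at B3LYP-D3(BJ)/def2-SVP in the gas phase. The figure I commit to is a barrier that comes to 15.7 kcal/mol above the separated molecules, in electronic energy at ωB97M-V/def2-TZVP//B3LYP-D3(BJ)/def2-SVP in the gas phase. The blind forecast of 21.0 kcal/mol for the barrier in electronic energy above the separated molecules at ωB97M-V/def2-TZVP//B3LYP-D3(BJ)/def2-SVP in the gas phase turned out 5.3 kcal/mol too high.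

I note the far end of the step too, with a reaction energy that comes to -53.7 kcal/mol between the separate, relaxed molecules of the two sides, in electronic energy at ωB97M-V/def2-TZVP//B3LYP-D3(BJ)/def2-SVP in the gas phase.

Next I ask what each molecule pays and what the contact brings. The electronic distortion energy of partner B at B3LYP-D3(BJ)/def2-SVP in the gas phase, 9.8 kcal/mol, is smaller than that of partner A, 22.3 kcal/mol. Contact between the bent partners brings an electronic interaction energy of -22.3 kcal/mol between the two distorted partners at the transition state at B3LYP-D3(BJ)/def2-SVP in the gas phase.

I line up the orbitals of the two molecules. I write down the HOMO of partner A at -6.5 eV at B3LYP-D3(BJ)/def2-SVP and the LUMO of partner A at -1.9 eV at B3LYP-D3(BJ)/def2-SVP. Beside them go the HOMO of partner B at -7.5 eV at B3LYP-D3(BJ)/def2-SVP and the LUMO of partner B at 0.7 eV at B3LYP-D3(BJ)/def2-SVP. Then I pair them across. The gap from the HOMO of partner B to the LUMO of partner A at B3LYP-D3(BJ)/def2-SVP, 5.5 eV, is smaller than the gap from the HOMO of partner A to the LUMO of partner B at B3LYP-D3(BJ)/def2-SVP, 7.2 eV.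

Now I take the new bonds one at a time. The drawn ring ends with a C4-C7 distance of 1.50 Å at the product end of the path. The optimised saddle point has a C4-C7 distance of 2.21 Å at the transition state. The forecast of 2.25 Å for C4-C7 turned out 0.04 Å too long, which counts as a hit.

The second bond gets the same treatment. The ring ends with an N2-C9 distance of 1.42 Å at the product end of the path. The saddle point holds an N2-C9 distance of 2.29 Å at the transition state. The forecast of 2.50 Å for N2-C9 turned out 0.21 Å too long.

One question remains, and I want the look of the saddle point. Along the path the bonds change in one stage. Charges are IAO charges and bond orders are Wiberg bond orders in the IAO basis, at B3LYP-D3(BJ)/def2-SVP. I write down a bond order of 0.31 for C4-C7 at the transition state and a bond order of 0.28 for N2-C9. For the bonds that were already there I note a bond order of 1.27 for C4-N5, a bond order of 2.54 for C7-C9 and a bond order of 2.29 for N5-N2. C4-C7 stands at 31% of its change in bond order. N2-C9 stands at 25% of its change in bond order. On average the two forming bonds stand at 28% of their change in bond order. The blind forecast that the transition state would be early holds: the saddle point is early.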